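In `CCO[C:1]1=[CH:4]C(=O)CCC1` the ring double bond runs from C1 to C4. C1 carries the ethoxy group through its oxygen and is joined to a ring methylene group. C4 carries one hydrogen and stands next to the ketone carbon. The ring has six atoms, all of them carbon, and three methylene groups lead from the ketone carbon back to C1.

What does the other partner bring? In `Cl[C:9]#[N+:2][O-:6]` the chlorine sits on C9, C9 is triply bonded to N2, and N2 is bonded to O6. N2 bears a formal plus charge and O6 a formal minus charge. The chain C9, N2, O6 therefore has carbon at one end and oxygen at the other.

Which end meets which carbon? The product settles that: `CCO[C@@:1]12CCCC(=O)[C@@H:4]1[O:6][N:2]=[C:9]2Cl`. C9 is bonded to C1, the carbon with the ethoxy group, and O6 is bonded to C4, the carbon with the hydrogen.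

What has become of the old bonds? Two bonds form, C9-C1 and O6-C4, and no bond breaks. C1-C4 drops to a single bond. C9-N2, drawn triple in the reactant, is drawn double in the product, and C9 keeps its chlorine. The formal charges on N2 and O6 are absent from the product. C1 keeps its ethoxy group and C4 its hydrogen, and both are stereocentres in the product. The six-membered ring stays closed and now shares C1-C4 with a new ring through C9, N2 and O6.

How are these atoms arranged on the way there? At the transition state the reacting atoms C9, N2, O6, C4 and C1 form a ring of five atoms.

How high is the barrier of this step?

Each number in a solvent rests on single points at the gas-phase geometries, in electronic energy at B3LYP-D3(BJ)/def2-SVP, and is set against the gas phase; the barrier is counted from the complex of the two partners; up to 0.5 kcal/mol counts as about the same. For this step the calculation gives a barrier of 16.0 kcal/mol in the gas phase. In the conductor-like model acetonitrile raises the barrier by 1.7 kcal/mol and toluene raises it by 0.9 kcal/mol. In SMD acetonitrile raises the barrier by 1.1 kcal/mol and toluene raises it by 0.8 kcal/mol. Between the conductor-like model and SMD the barrier differs most for acetonitrile: by 0.6 kcal/mol, SMD's being the lower.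

The charges are IAO charges. The labelled atoms are C9, N2 and O6 of the chlorine-bearing chain and C1 and C4 of the ring, and at them C9-C1 and O6-C4 form, C1-C4 drops to a single bond and C9-N2 goes from a drawn triple bond to a drawn double bond. The labelled atoms bear 0.34 e less charge, whatever its sign, at the transition state than at the reactant end of the path. Of every 100 steps computed alike whose labelled atoms bear over 0.10 e less charge, signs aside, at the transition state, acetonitrile in the conductor-like model lowers the barrier in 30, leaves it about the same in 35 and raises it in 35: this step is one of the 35 with the higher barrier; in SMD acetonitrile raises this step's barrier.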